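A: How high is the barrier for this step, and how far does the number differ from one level of theory to another?

B: Start with the drawing: `COC[CH-:3][S@+:6](C)[C:2](C)(C)[CH3:1]>>COC[CH2:3][S:6]C.C[C:2](C)=[CH2:1]`. On the left, S6 carries a formal positive charge and three carbons: a methyl group, C3 and C2. C3 carries the formal negative charge, and its other neighbour is a methylene group that bears a methoxy group. C2 is the central carbon of a tert-butyl group: it holds two methyl groups and C1, a third methyl carbon, and H1 is the hydrogen on C1 that takes part. On the right stand two molecules: a sulfide, in which C3 carries the former H1 and is still joined to S6, and an alkene made of C1, C2 and the two methyl groups on C2. Reading the two sides against each other, H1-C3 forms, H1-C1 breaks, C2-S6 breaks, and C1-C2 rises to a double bond.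

As drawn, from left to right, this step is an alpha',beta elimination of a free sulfonium ylide over five centres, the ylide carbon taking the beta hydrogen, giving an alkene and a sulfide.

The saddle point and the minima on both sides were optimised at B3LYP-D3(BJ)/def2-SVP, and every other level here is a single point on those structures. Two questions are open. What does each change of level do to the barrier? How high is the barrier at each level?

The setting, unless another is named: electronic energy, B3LYP-D3(BJ)/def2-SVP, the gas phase, with a barrier measured from the reactant at its lowest located minimum.

Take the shifts before the heights, and start with the dispersion term: at B3LYP-D3(BJ)/def2-SVP, in electronic energy, the D3(BJ) dispersion term raises the barrier, counted from the reactant at its lowest located minimum, by 1.4 kcal/mol. For the next single point, in electronic energy in the gas phase, the change from B3LYP-D3(BJ)/def2-SVP to B3LYP/6-31G(d)//B3LYP-D3(BJ)/def2-SVP moves the barrier, counted from the reactant at its lowest located minimum, by 0.8 kcal/mol: the two values count as about the same. For the last single point, in electronic energy in the gas phase, the change from B3LYP-D3(BJ)/def2-SVP to PBE0-D3(BJ)/def2-SVP//B3LYP-D3(BJ)/def2-SVP raises the barrier, counted from the reactant at its lowest located minimum, by 1.7 kcal/mol.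

Now the heights themselves, in the same order. The step has a barrier that comes to 13.8 kcal/mol in electronic energy above the reactant at its lowest located minimum at B3LYP-D3(BJ)/def2-SVP in the gas phase. Next in line stands a barrier that comes to 12.4 kcal/mol in electronic energy above the reactant at its lowest located minimum at B3LYP/def2-SVP//B3LYP-D3(BJ)/def2-SVP in the gas phase. After that comes a barrier that comes to 13.0 kcal/mol in electronic energy above the reactant at its lowest located minimum at B3LYP/6-31G(d)//B3LYP-D3(BJ)/def2-SVP in the gas phase. The row closes with a barrier that comes to 15.5 kcal/mol in electronic energy above the reactant at its lowest located minimum at PBE0-D3(BJ)/def2-SVP//B3LYP-D3(BJ)/def2-SVP in the gas phase.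

What about the two ends of the reaction, the ylide on one side and the sulfide and alkene on the other? Going through the levels in the same order, the step has a reaction energy of -25.7 kcal/mol in electronic energy between the separate, relaxed molecules of the two sides at B3LYP-D3(BJ)/def2-SVP in the gas phase. Next in line stands a reaction energy of -35.7 kcal/mol in electronic energy between the separate, relaxed molecules of the two sides at B3LYP/def2-SVP//B3LYP-D3(BJ)/def2-SVP in the gas phase. After that comes a reaction energy of -38.4 kcal/mol in electronic energy between the separate, relaxed molecules of the two sides at B3LYP/6-31G(d)//B3LYP-D3(BJ)/def2-SVP in the gas phase. The row closes with a reaction energy of -21.4 kcal/mol in electronic energy between the separate, relaxed molecules of the two sides at PBE0-D3(BJ)/def2-SVP//B3LYP-D3(BJ)/def2-SVP in the gas phase. Outside that comparison, ωB97M-V/def2-TZVP, which benchmarks usually find more accurate, gives this step a barrier of 23.2 kcal/mol on the same geometries. ωB97M-V/def2-TZVP also gives this step a reaction energy of -24.6 kcal/mol, though there it is not clearly the better level.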